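On seeing the structures, the forecaster pictured an alkynyl group handed from one carbon to another within a single event. The forecaster reasoned that a ring of four reacting atoms would leave the migrating carbon only partly bonded to either neighbour, so that the barrier should be considerable. It reasoned that several features should ease the climb. The alkynyl group was thought to be a good migrating group because its in-plane pi density could reach both carbons at once while it bridges them. The forecaster argued that the carbonyl oxygen could take up electron density as the nitrogen leaves, and that the lone pair of the nitrogen should push its bond to carbon toward triple character. The forecaster expected the old bond to the alkynyl carbon to be stretched but still present at the saddle point, and it expected the new one to be still long. The forecaster concluded that the two distances should be alike, and that the transition state would therefore be central.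

The structures themselves set the frame. The reactant is `[H]/N=C/[C:6](=O)/[N:3]=[C:5](/C)[C:7]#C`. In it the acyl carbon C6 is bonded to the nitrogen N3, N3 is doubly bonded to C5, and C5 bears a methyl group and the alkynyl carbon C7. The products are `C[C:5]#[N:3]` and `[H]/N=C/[C:6](=O)[C:7]#C`. Between the two pictures C6-C7 forms, C5-C7 breaks and C6-N3 breaks. In the nitrile product C5 and N3 share a triple bond, and in the other product C7 is attached to the carbonyl carbon C6. The four reacting atoms C6, N3, C5 and C7 make up a ring of four atoms at the transition state.

The geometry of that ring comes next. The calculation gives lengths of 1.70 Å for C6-C7 and 1.68 Å for C5-C7 and 1.86 Å for C6-N3 at the transition state. For the two bonds to the migrating carbon, C6-C7 at the transition state, 1.70 Å, and C5-C7, 1.68 Å, are about the same. A length alone does not tell how much bonding is present, and for that a further convention is needed: the charges are IAO charges and the bond orders are of Wiberg's kind, in the IAO basis, at B3LYP-D3(BJ)/def2-SVP on the data set's geometries. In these terms the calculation gives C6-C7 with a bond order of 0.61 at the transition state and C5-C7 with a bond order of 0.65. The bond between the acyl carbon and nitrogen appears as C6-N3 with a bond order of 0.46, and the bond that becomes the nitrile appears as C5-N3 with a bond order of 2.10. On the share of change that each bond shows: C6-C7 has made 58% of its change in bond order, C5-C7 has made 40% of its change in bond order, and C6-N3 has made 61% of its change in bond order. For the two bonds at C7, at the transition state, C5-C7 is less advanced than C6-C7. As an overall figure, on average the three forming and breaking bonds stand at 53% of their change in bond order at the transition state, and the calculation also gives a synchronicity of 0.88 at the transition state. The charges in the ring are C6 with a charge of 0.40 e at the transition state, N3 with a charge of -0.35 e and C5 with a charge of 0.20 e; the migrating carbon appears as C7 with a charge of -0.11 e.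

With the ring described, the question becomes how high it lies. For the energies, the level is B3LYP-D3/TZVP in the gas phase and the energies are given in electronic energy, unless something else is named; a barrier is counted from the reactant as the data set optimised it on its own. The RGD1 data set reports no path followed from this saddle point at a DFT level; it assigned the saddle point to this reaction with a trained classifier; the energies, at B3LYP-D3/TZVP, are the set's own, and the bond orders and charges are ours, at B3LYP-D3(BJ)/def2-SVP on the set's geometries. The calculation gives a barrier in electronic energy at B3LYP-D3/TZVP in the gas phase (above the reactant as the data set optimised it on its own) that comes to 74.0 kcal/mol. For the balance between the two sides it gives a reaction energy of 10.8 kcal/mol in electronic energy at B3LYP-D3/TZVP in the gas phase (between the molecules of the two sides, each as the data set optimised it on its own). For the back reaction, in which the nitrile and the alkynyl ketone combine, it gives a reverse barrier of 63.2 kcal/mol in electronic energy at B3LYP-D3/TZVP in the gas phase (above the separate products, each as the data set optimised it on its own).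

The verdicts can now be taken item by item. On the position of the transition state: the blind forecast that the transition state would be central holds: the transition state is central. On the forming bond: the blind forecast of 2.05 Å for C6-C7 at the transition state is 0.35 Å longer than the calculated value. On the breaking bond to the alkynyl carbon: the forecast of 1.95 Å for C5-C7 is 0.27 Å longer than the calculated value. On the height of the saddle point: the blind forecast of 42.0 kcal/mol for the barrier in electronic energy at B3LYP-D3/TZVP in the gas phase (above the reactant as the data set optimised it on its own) lies 32.0 kcal/mol under the calculated value.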